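What sits on the reacting atoms? Two alkenes, `C=CC` and `C=C`, each meet the same peracid, `COc1ccc(C(=O)OO)cc1`. The methyl case is drawn with its labels as `C[CH:4]=[CH2:3].COc1ccc([C:6](=[O:7])[O:9][OH:8])cc1>>C[C@H:4]1[CH2:3][O:8]1.COc1ccc([C:6]([OH:7])=[O:9])cc1`. C3 is a methylene end in both members, while C4 carries the group that varies: a methyl group in one member, a hydrogen in the other. The bonds C3-O8, C4-O8 and H8-O7 form, and O8-H8 and O8-O9 break. The varied group therefore stands directly on an atom that gains a bond.

What should that group do? The forecaster reasoned that O8 would be an electrophilic oxygen drawn to the electron density of the alkene. A methyl group on C4 should make the alkene a better donor toward O8. The forecaster reasoned that the same group would also stabilise partial positive character at C4. The forecaster expected the methyl member to have the lower barrier, and it guessed a size for the gap.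

Energies come next: what follows is electronic energy at ωB97M-V/def2-TZVP on geometries from B3LYP-D3(BJ)/def2-SVP in the gas phase, with each barrier counted from the separated molecules, wherever nothing else is named. On the direction of the effect: the blind forecast that the methyl member would have the lower barrier holds: the barrier in electronic energy above the separated molecules at ωB97M-V/def2-TZVP//B3LYP-D3(BJ)/def2-SVP in the gas phase for the hydrogen member, 25.9 kcal/mol, is higher than that for the methyl member, 23.4 kcal/mol. The blind forecast of 2.0 kcal/mol for the gap by which the methyl member would lie below the other, both barriers taken in electronic energy above the separated molecules at ωB97M-V/def2-TZVP//B3LYP-D3(BJ)/def2-SVP in the gas phase, came out 0.5 kcal/mol too small, which counts as a hit. In the calculation itself, the barrier in electronic energy above the separated molecules at ωB97M-V/def2-TZVP//B3LYP-D3(BJ)/def2-SVP in the gas phase of the methyl member lies 2.5 kcal/mol below that of the hydrogen member.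

Where in the structure can the two members be told apart? To judge any bond, the terms must be fixed: by bond order is meant the Wiberg bond order in the IAO basis, by charge the IAO charge, at B3LYP-D3(BJ)/def2-SVP. The bond to ask about is C4-O8, on the atom that carries the group. C4-O8 at the transition state of the methyl member, 2.08 Å, is longer than that bond at the transition state of the hydrogen member, 2.03 Å.

And how evenly is O8 attached to the two carbons? C3-O8 at the transition state of the hydrogen member, 2.04 Å, and C4-O8, 2.03 Å, are about the same, and C4-O8 at the transition state of the methyl member, 2.08 Å, is longer than C3-O8, 2.04 Å. A length alone leaves open how far each bond has come, so that has to be asked separately. At the transition state of the hydrogen member, C4-O8 and C3-O8 are about equally far along, and at the transition state of the methyl member, C3-O8 and C4-O8 are about equally far along.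

What of the proton? H8-O7 at the transition state of the methyl member, 1.59 Å, is longer than that bond at the transition state of the hydrogen member, 1.55 Å. Its new bond can be set against the carbon-oxygen bonds in each member: at the transition state of the hydrogen member, H8-O7 is less advanced than C3-O8, and at the transition state of the methyl member, H8-O7 is less advanced than C3-O8. The peroxide bond needs the same test. At the transition state of the hydrogen member, H8-O7 is less advanced than O8-O9, and at the transition state of the methyl member, O8-O9 is further along than H8-O7.

Does the atom bearing the group differ in charge? The charge on C4 at the transition state of the hydrogen member, -0.17 e, is more negative than that at the transition state of the methyl member, -0.01 e. And the remaining atoms and bonds? The two members are about the same in the C3-O8 distance, the O8-H8 distance, the O8-O9 distance, the charge on C3, the charge on O8, the charge on H8, the charge on O9 and the charge on O7, all at the transition state. Where on the path does the saddle point stand? The transition state is early in both members.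

Where does the step end? The reaction energy in electronic energy between the separate, relaxed molecules of the two sides at ωB97M-V/def2-TZVP//B3LYP-D3(BJ)/def2-SVP in the gas phase for the methyl member, -50.2 kcal/mol, is lower than that for the hydrogen member, -48.2 kcal/mol. One check remains on the barriers themselves: the barrier in electronic energy above the separated molecules at B3LYP-D3(BJ)/def2-SVP in the gas phase for the methyl member, 13.2 kcal/mol, is lower than that for the hydrogen member, 16.0 kcal/mol.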